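We start at the reactant end of the path, with the carboxylate `CC(C)(C)c1cccc2onc(C(=O)[O-])c12` on the board. The whole step, labels on the reacting atoms, goes up beside it: `CC(C)(C)c1ccc[c:2]2c1[c:8]([C:7](=[O:4])[O-:1])[n:6][o:9]2>>CC(C)(C)c1ccc[c:2]([O-:9])c1[C:8]#[N:6].[C:7](=[O:4])=[O:1]`. As drawn, from left to right, this step is a Kemp decarboxylation, in which a 1,2-benzisoxazole-3-carboxylate loses carbon dioxide in one step as the N-O bond breaks.

Let us read the left side slowly. A five-membered ring holds C2, O9, N6, C8 and one unlabelled carbon, and it is fused to a benzene ring through C2 and that unlabelled carbon. O9 is bonded to C2 and to N6, and N6 is drawn with a double bond to C8. C8 carries C7, the carbon of the carboxylate group, whose oxygens are O4 and O1; the formal negative charge is drawn on O1. A tert-butyl group stands on the benzene ring, on the carbon next to the unlabelled ring-fusion carbon.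

Now the right side, where we count two molecules. In `CC(C)(C)c1ccc[c:2]([O-:9])c1[C:8]#[N:6]` the formal negative charge is drawn on O9, still bonded to C2, and C8 and N6 make up a cyano group on the ring. The small molecule `[O:4]=[C:7]=[O:1]` is carbon dioxide, built from C7, O1 and O4.

So two bonds must break, C7-C8 and N6-O9. C8-N6 is drawn double on the left and triple on the right, and O1-C7 rises to a double bond.

Two conventions go up in the corner of the board. The level is B3LYP-D3(BJ)/ma-def2-SVP (with p functions on hydrogen) in a conductor-like polarizable continuum model of acetonitrile and the energies are given in electronic energy, unless something else is named; a barrier is counted from the minimum at the reactant end of the path; the geometries were optimised in that medium too. The bond orders are of Wiberg's kind, in the IAO basis.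

We put a finger on C7-C8 and N6-O9, and in the calculation 1% into the stretch of the path in which the bonds change, the electronic energy at B3LYP-D3(BJ)/ma-def2-SVP (with p functions on hydrogen) in a conductor-like polarizable continuum model of acetonitrile stands at 5.1 kcal/mol above the minimum at the reactant end of the path; C7-C8 is 1.65 Å long (bond order 0.83), N6-O9 is 1.46 Å long (0.98).

Where does the transition state lie? The transition state lies at 50% of the stretch of the path in which the bonds change. We look again at C7-C8 and N6-O9, and 50% into the stretch of the path in which the bonds change, the electronic energy at B3LYP-D3(BJ)/ma-def2-SVP (with p functions on hydrogen) in a conductor-like polarizable continuum model of acetonitrile stands at 24.6 kcal/mol above the minimum at the reactant end of the path; C7-C8 is 1.99 Å long (bond order 0.39), N6-O9 is 1.93 Å long (0.45). At 50% of that stretch the path is not yet at its end: the energy there lies 48.9 kcal/mol above the minimum at the product end of the path. The calculation gives the step a -24.3 kcal/mol reaction energy in electronic energy between the minima at the two ends of the path at B3LYP-D3(BJ)/ma-def2-SVP (with p functions on hydrogen) in a conductor-like polarizable continuum model of acetonitrile.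

How high is the barrier? The climb comes out as a barrier in electronic energy above the minimum at the reactant end of the path at B3LYP-D3(BJ)/ma-def2-SVP (with p functions on hydrogen) in a conductor-like polarizable continuum model of acetonitrile that comes to 24.6 kcal/mol. Beside it we set a barrier in electronic energy above the minimum at the reactant end of the path at ωB97M-V/def2-TZVP//B3LYP-D3(BJ)/ma-def2-SVP (with p functions on hydrogen) in a conductor-like polarizable continuum model of acetonitrile that comes to 28.9 kcal/mol.

How far have the two breaking bonds changed at the transition state? The two breaking bonds have made 57% of their change in bond order at the transition state, on average: by that measure (under 40% early, over 60% late) it is central; where it lies on the way, in per cent of the stretch, is another measure. Along the path the bonds change in one stage.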